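A: The forecaster's first thought on seeing `C=[C:2]([C:4](=O)O)/[C:6](N)=[CH:1]/O` and `C=[C:2]=[C:6](N)[C@@H:1](O)[C:4](=O)O` was that the carboxyl carbon should simply walk along a three-carbon chain. As drawn, C4 is bonded to C2 in the reactant and to C1 in the product, and C6, the carbon with the amino group, lies between the two.

B: What else changes in the drawing?

A: C4-C2 breaks and C4-C1 forms. C6-C1 drops to a single bond and C6-C2 rises to a double bond. C2 already carries a double bond to the methylene end, so the product is an allene.

B: How did the forecaster picture the saddle point?

A: The forecaster pictured a bridged arrangement in which the migrating carbon would be partly bonded to both ends of the chain at once. It reasoned that both partial bonds should be stretched beyond an ordinary single bond, with the breaking one expected to be slightly the shorter.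

B: And the height of the climb?

A: The forecaster argued that a thermal shift of this kind should be electronically disfavoured. It thought that the amino and hydroxy groups could ease the cost through some ionic character in the migrating group and the chain. The guessed barrier would still be a high one.

B: Where along the path did it put the saddle point?

A: The forecaster reasoned that the bridged geometry would be close to symmetric. Its guess was a central transition state.

B: Then to the geometry. What are the ordinary lengths at the ends of the path?

A: The optimised structures have C4-C2 measuring 1.50 Å at the reactant end of the path and C4-C1 measuring 1.52 Å at the product end of the path.

B: And the forming bond at the top?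

A: The reacting atoms C4, C2, C6 and C1 make up a ring of four atoms there, and the saddle point has C4-C1 measuring 1.66 Å at the transition state. On that distance, the forecast of 2.15 Å for C4-C1 is 0.49 Å longer than the calculated value.

B: The breaking bond?

A: The same structure shows C4-C2 measuring 1.65 Å. The forecast of 2.05 Å for C4-C2 is 0.40 Å longer than the calculated value.

B: How do the two stand side by side?

A: C4-C1 at the transition state, 1.66 Å, and C4-C2, 1.65 Å, are about the same.

B: Lengths are one measure of how far a bond has come. What do the bond orders say?

A: A word on definitions: charges are IAO charges and bond orders are Wiberg bond orders in the IAO basis, at B3LYP-D3(BJ)/def2-SVP. The migrating carbon has a C4-C1 bond order of 0.75 at the transition state and a C4-C2 bond order of 0.75.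

B: And the chain underneath it?

A: It shows a C6-C2 bond order of 1.14 and a C6-C1 bond order of 0.99.

B: How far is each bond to C4 on its own way?

A: C4-C1 has covered 81% of the way to its product bond order, while C4-C2 has covered 24% of the way to its product bond order. Along the path C4-C2 lags behind C4-C1, and the path runs in one stage.

B: Does C4 change its charge on the way up?

A: In the calculation one finds C4 with a charge of 0.51 e at the reactant end of the path and C4 with a charge of 0.44 e at the transition state.

B: What is the average progress?

A: The two forming and breaking bonds have made 52% of their change in bond order on average. As to where the saddle point lies, the blind forecast that the transition state would be central holds: the transition state is central.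

B: Now the energies. On what footing?

A: The convention: what follows is electronic energy at ωB97M-V/def2-TZVP on geometries from B3LYP-D3(BJ)/def2-SVP in the gas phase wherever nothing else is named, with each barrier counted from the minimum at the reactant end of the path. For the two ends the calculation gives a reaction energy in electronic energy between the minima at the two ends of the path at ωB97M-V/def2-TZVP//B3LYP-D3(BJ)/def2-SVP in the gas phase that comes to 13.2 kcal/mol.

B: And the climb itself?

A: The shift of C4 comes with a 59.1 kcal/mol barrier in electronic energy above the minimum at the reactant end of the path at ωB97M-V/def2-TZVP//B3LYP-D3(BJ)/def2-SVP in the gas phase. The blind forecast of 44.0 kcal/mol for the barrier in electronic energy above the minimum at the reactant end of the path at ωB97M-V/def2-TZVP//B3LYP-D3(BJ)/def2-SVP in the gas phase lies 15.1 kcal/mol under the calculated value.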